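The path starts at the reactant end, with the two reactants as they stand on the left of this reaction: `CC[CH:2]=[N+:9]=[N-:1].O=C(C(F)(F)F)[C:7]1=[CH:8]CCC1>>CC[C@H:2]1[N:9]=[N:1][C@H:8]2CCC[C@@:7]12C(=O)C(F)(F)F`. As drawn, from left to right, this step is a 1,3-dipolar cycloaddition of a diazo compound to an alkene.

In the diazo compound, C2 carries an ethyl group and one hydrogen and is bonded to the central nitrogen N9. N9 bears the formal positive charge, and the terminal nitrogen N1 bears the formal negative charge. In the other reactant, C7 and C8 are the two carbons of the double bond in a five-membered ring of carbon atoms. C7 carries a carbonyl group whose carbon holds a trifluoromethyl group, and C8 carries one hydrogen.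

Two bonds form, C2-C7 and N1-C8. As drawn, C2-N9 drops to a single bond and C7-C8 drops to a single bond. The product as drawn holds a new five-membered ring of C2, N9, N1, C8 and C7, and this ring shares C7-C8 with the carbocycle. C2, C7 and C8 are stereocentres in the drawn product, and C7 there is bonded to C2, C8, a ring carbon and the carbonyl carbon. The ethyl, carbonyl and trifluoromethyl groups keep their drawn connections to the rest of the molecule.

Two conventions apply from here on: unless something else is named, barriers are counted from the complex of the two partners and given in electronic energy, in the gas phase, at B3LYP-D3(BJ)/def2-SVP; the bond orders are of Wiberg's kind, in the IAO basis. The path runs in one stage.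

The atoms to watch on the climb are C2 and C7, and N1 and C8. The point at 26% of the stretch of the path in which the bonds change has an electronic energy at B3LYP-D3(BJ)/def2-SVP in the gas phase of 11.2 kcal/mol above the complex of the two partners, with 2.54 Å for C2-C7 (bond order 0.12), 2.26 Å for N1-C8 (0.21).

Where does the transition state lie? The transition state lies at 44% of the stretch of the path in which the bonds change.

How far have the two forming bonds come at the transition state? At the transition state the two forming bonds stand, on average, at 35% of their change in bond order; under 40% counts as early and over 60% as late, so it is early; the per cent of the stretch measures something else, the place on the way.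

How high does the transition state stand? The climb comes out as a 13.9 kcal/mol barrier at B3LYP-D3(BJ)/def2-SVP in the gas phase, in electronic energy, above the complex of the two partners. Beside it stands a 14.7 kcal/mol barrier at ωB97M-V/def2-TZVP//B3LYP-D3(BJ)/def2-SVP in the gas phase, in electronic energy, above the complex of the two partners.

On the descent the atoms to read are again C2 and C7, and N1 and C8. The point at 98% of the stretch of the path in which the bonds change has an electronic energy at B3LYP-D3(BJ)/def2-SVP in the gas phase of 14.7 kcal/mol below the complex of the two partners, with 1.73 Å for C2-C7 (bond order 0.84), 1.53 Å for N1-C8 (0.94). At 98% of that stretch the path is not yet at its end: the energy there lies 7.7 kcal/mol above the minimum at the product end of the path. The calculation gives a -22.4 kcal/mol reaction energy at B3LYP-D3(BJ)/def2-SVP in the gas phase, in electronic energy, between the minima at the two ends of the path. B3LYP-D3(BJ)/def2-SVP puts this step's reaction energy too high: on the same geometries ωB97M-V/def2-TZVP gives -31.6 kcal/mol.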